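`O=[C:4]1[C@H:2]2[CH:6]=[C:5](C(F)(F)F)[C@@H:1]([O:3]1)[CH:8]=[C:7]2c1ccccn1>>O=[C:4]=[O:3].FC(F)(F)[c:5]1[cH:6][cH:2][c:7](-c2ccccn2)[cH:8][cH:1]1`

`O=[N+]([O-])c1ccc([C:7]2=[CH:8][C@@H:1]3[C:5](C(F)(F)F)=[CH:6][C@H:2]2[C:4](=O)[O:3]3)cc1>>O=[C:4]=[O:3].O=[N+]([O-])c1ccc(-[c:7]2[cH:2][cH:6][c:5](C(F)(F)F)[cH:1][cH:8]2)cc1`

Read from left to right, both reactions drawn here are of one class: each is a retro-Diels-Alder loss of carbon dioxide from the bicyclic adduct of a 2-pyrone and an alkyne.

Both reactants share one skeleton: a bicycle whose bridgehead carbons, C1 and C2, are joined by three bridges of two atoms each. One bridge is a lactone unit, with O3 on C1 and the carbonyl carbon C4 on C2. The second bridge is the double bond C6-C5, with C6 on C2 and C5 on C1, and C5 bears a trifluoromethyl group. The third bridge is the double bond C7-C8, with C7 on C2 and C8 on C1. In the 2-pyridyl member and the 4-nitrophenyl member alike, two bonds break, C2-C4 and C1-O3, and no bond forms between atoms that were unbonded. C4 and O3 leave with the carbonyl oxygen as carbon dioxide, in which O3-C4 rises to a double bond. The remaining carbons already form a ring, which runs C1, C5, C6, C2, C7, C8 and is drawn as a benzene ring in the product. The one group that is changed stands on C7. The 2-pyridyl member has there a 2-pyridyl group, bound through the ring carbon next to the ring nitrogen. The 4-nitrophenyl member has a 4-nitrophenyl group, its nitro group opposite the point of attachment. C7 is an end of neither breaking bond: it is bonded directly to C2, which loses C2-C4, and stands two bonds from C1, which loses C1-O3. Besides carbon dioxide, each reaction gives a biaryl, whose central benzene ring carries the trifluoromethyl group on C5 and, opposite it on C7, the member's own group.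

Either member's barrier starts from the reactant at its lowest located minimum; every barrier below is an electronic energy at B3LYP-D3(BJ)/def2-SVP; the energies in both media rest on the geometries optimised in the gas phase; gaps of 1.0 kcal/mol or less are left uncalled.

In the gas phase one finds a barrier of 15.5 kcal/mol for the 2-pyridyl member and of 14.4 kcal/mol for the 4-nitrophenyl member: the 4-nitrophenyl member has the lower barrier, by 1.1 kcal/mol.

For the 2-pyridyl member the barrier in a conductor-like polarizable continuum model of toluene is 15.1 kcal/mol, for the 4-nitrophenyl member it is 14.2 kcal/mol; the gap, 0.9 kcal/mol, is too close to call.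

With the change of medium the 2-pyridyl member's barrier moves by -0.4 kcal/mol and the 4-nitrophenyl member's by -0.2 kcal/mol; taken as the 4-nitrophenyl member's barrier less the 2-pyridyl member's, the gap is -1.1 kcal/mol in the gas phase and -0.9 kcal/mol in the conductor-like model of toluene, a move of 0.2 kcal/mol.

For the 329 pairs counted in this class, which 247 reactions make up, by size, the median move is 0.5 kcal/mol for a barrier and 0.2 kcal/mol for a gap, and eight gaps of ten move by 0.4 kcal/mol or less; taken over the 129 pairs whose gap is called in the gas phase: the same order in the conductor-like model of toluene in 115, the other order in none, too close to call in 14; this pair is among those counted.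

As for a further pair of this class, the gap in the conductor-like model of toluene is usually found within 0.4 kcal/mol of the gap in the gas phase; the barriers themselves move at least twice as far: 0.5 kcal/mol in the median against 0.2 kcal/mol; the 0.4 kcal/mol comes from the spread of the gaps' moves and says nothing of the error of the continuum model.

The gap of this pair moves by 0.2 kcal/mol, which lies within the 0.4 kcal/mol that covers eight cases of ten; and the order that is called in the gas phase cannot be called in the conductor-like model of toluene.

How often such an estimate holds was counted on some computed cases of the class; for further cases it may hold less often.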